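In `C[c:5]1oc(=O)[cH:3][cH:6][cH:4]1.CS[C:1]#[CH:2]>>CS[C:1]1=[CH:2][C@H:3]2C(=O)O[C@:5]1(C)[CH:4]=[CH:6]2`, a methyl group and the ring oxygen sit on C5, the ring's carbonyl carbon stands next to C3, a methylthio group sits on C1, and C2, C3, C4 and C6 each carry one hydrogen.

The step drawn here, read from left to right, is a Diels-Alder reaction of a 2-pyrone with an alkyne.

What is each molecule? On the left stand two molecules: the pyrone, a six-membered ring holding one oxygen and a carbonyl group, and a terminal alkyne that is also a thioether. On the right stands one molecule, a bicyclic lactone with C3 and C5 as its bridgeheads, joined by three two-atom bridges: the ester link, C2 and C1, and C6 and C4.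

Which bonds are new, and which are gone? C3-C2 and C5-C1 form, and no bond between two atoms breaks outright. C2-C1, a triple bond in the alkyne, is a double bond in the product. With the pyrone written with double bonds at C3-C6 and C4-C5, these two drop to single bonds, and C6-C4 rises to a double bond.

What sits at the new bonds? C5-C1 joins the atom bearing the methyl group to the atom bearing sulfur; C3-C2 joins two atoms that each bear one hydrogen. C3 and C5 are drawn as stereocentres in the product, C5 with no hydrogen on it.

Electronic energies in the gas phase are used throughout; only the level of the energy changes: the geometries are those of B3LYP-D3(BJ)/def2-SVP; a reaction energy is the difference between the separate, relaxed molecules of the two sides.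

For this step the calculation gives a reaction energy of -37.4 kcal/mol at B3LYP-D3(BJ)/def2-SVP and of -30.4 kcal/mol at B3LYP-D3(BJ)/def2-TZVP; that is a shift of +7.0 kcal/mol.

Within the class, over 389 counted steps, shifts run from +6.3 kcal/mol to +8.0 kcal/mol in eight cases of ten, with a median of +7.0 kcal/mol; among those counted, this step lies inside that span.

For a further step in this class, add 7.0 kcal/mol to its reaction energy at B3LYP-D3(BJ)/def2-SVP to estimate the one at B3LYP-D3(BJ)/def2-TZVP, with a margin of 1.0 kcal/mol, that span's farthest reach from its median; it is the shift's spread that the margin measures: how near either level comes to the true value is another matter.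

On this step -37.4 kcal/mol plus 7.0 kcal/mol gives -30.4 kcal/mol, which is the value computed at B3LYP-D3(BJ)/def2-TZVP to the tenth. On the same geometries the more reliable ωB97M-V/def2-TZVP gives this step a reaction energy of -39.5 kcal/mol.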